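`COC(=O)[CH:9]=[N+:2]=[N-:7].Fc1ccc(C[C:8]#[CH:3])cc1`

Start with the ring of five reacting atoms at the saddle point, C9, N2, N7, C8 and C3, and look at the reaction as drawn: `COC(=O)[CH:9]=[N+:2]=[N-:7].Fc1ccc(C[C:8]#[CH:3])cc1>>COC(=O)[C@H:9]1[N:2]=[N:7][C:8](Cc2ccc(F)cc2)=[CH:3]1`. As drawn, from left to right, this step is a 1,3-dipolar cycloaddition of a diazo compound to an alkyne.

What can you read off the structures? In the first molecule, C9 carries a hydrogen and the ester group and is joined to N2, which bears the formal plus charge. N2 is joined in turn to N7, the end atom with the formal minus charge. In the second molecule, C3 is the terminal alkyne carbon with its hydrogen, and C8 carries the methylene group that leads to the fluorinated benzene ring. Which bonds must form? Two of them: C9-C3 and N7-C8. C9-N2 drops to a single bond. C3-C8, a triple bond on the left, stands as a double bond on the right. In the product, C9 is bonded to its hydrogen, the ester group, N2 and C3.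

Where was the geometry found? The saddle point and the minima on both sides were optimised at B3LYP-D3(BJ)/def2-SVP in the gas phase. The saddle point is s-trans: the non-reacting carbonyl group on C9 has its oxygen on the side of its bond to C9 away from the double bond C9-N2. Each further level you meet here is a single point on those optimised structures.

That leaves you with three open questions. How high is the barrier at the geometry's own level? What is the reaction energy there? And how far do these numbers differ from level to level?

You need one convention now: unless the sentence names something else, read every energy as electronic energy at B3LYP-D3(BJ)/def2-SVP in the gas phase and every barrier as measured from the separated molecules. For the saddle point, the calculation gives a 14.3 kcal/mol barrier above the separated molecules, in electronic energy at B3LYP-D3(BJ)/def2-SVP in the gas phase. For the two sides of the reaction, you have a reaction energy that comes to -47.5 kcal/mol between the separate, relaxed molecules of the two sides, in electronic energy at B3LYP-D3(BJ)/def2-SVP in the gas phase.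

Now take the same structures again. What do you find for the saddle point? You find a 22.9 kcal/mol barrier above the separated molecules, in electronic energy at B3LYP/6-31G(d)//B3LYP-D3(BJ)/def2-SVP in the gas phase. The two sides of the reaction stand at a reaction energy that comes to -44.4 kcal/mol between the separate, relaxed molecules of the two sides, in electronic energy at B3LYP/6-31G(d)//B3LYP-D3(BJ)/def2-SVP in the gas phase. And the shift? With B3LYP-D3(BJ)/def2-SVP as the reference, B3LYP/6-31G(d)//B3LYP-D3(BJ)/def2-SVP gives a barrier, counted from the separated molecules, that is 8.6 kcal/mol higher, in electronic energy in the gas phase.

Next, the saddle point has a 21.6 kcal/mol barrier above the separated molecules, in electronic energy at ωB97X-D/def2-TZVP//B3LYP-D3(BJ)/def2-SVP in the gas phase. For the whole reaction, you read a reaction energy that comes to -47.7 kcal/mol between the separate, relaxed molecules of the two sides, in electronic energy at ωB97X-D/def2-TZVP//B3LYP-D3(BJ)/def2-SVP in the gas phase. What is the shift this time? With B3LYP-D3(BJ)/def2-SVP as the reference, ωB97X-D/def2-TZVP//B3LYP-D3(BJ)/def2-SVP gives a barrier, counted from the separated molecules, that is 7.3 kcal/mol higher, in electronic energy in the gas phase.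

The same saddle point now carries an 18.9 kcal/mol barrier above the separated molecules, in electronic energy at ωB97M-V/def2-TZVP//B3LYP-D3(BJ)/def2-SVP in the gas phase. The reaction as a whole comes out with a reaction energy that comes to -49.5 kcal/mol between the separate, relaxed molecules of the two sides, in electronic energy at ωB97M-V/def2-TZVP//B3LYP-D3(BJ)/def2-SVP in the gas phase. And the shift here? With B3LYP-D3(BJ)/def2-SVP as the reference, ωB97M-V/def2-TZVP//B3LYP-D3(BJ)/def2-SVP gives a barrier, counted from the separated molecules, that is 4.6 kcal/mol higher, in electronic energy in the gas phase.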